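Take the reactant end of the path and trust only what is drawn. The step as drawn is `CC(=O)[C@@H:8]1[O:5][CH:9]=[C:7]1C>>CC(=O)/[CH:8]=[C:7](\C)[CH:9]=[O:5]`. The step drawn here, read from left to right, is a four-electron ring opening of a 2H-oxete. The reactant `CC(=O)[C@@H:8]1[O:5][CH:9]=[C:7]1C` holds a ring of four atoms, one of them oxygen, and that ring carries a double bond. Check the labels one by one. O5 is bonded to C8 and to C9. C8 carries the acetyl group and one hydrogen, and it is drawn as a stereocentre. C7 carries the methyl group and is bonded to C8; its double bond goes to C9, which carries one hydrogen. On the right-hand side the ring is gone: the open chain has a double bond between C9 and O5 and another between C7 and C8.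

Now the list of changes. One bond breaks: O5-C8. O5-C9 rises to a double bond, C7-C8 rises to a double bond, and C9-C7 drops to a single bond. The acetyl group and the methyl group are drawn the same on both sides.

Heights and places on the path belong to the calculation, and a sceptic asks first what its figures mean. Throughout, energies are given in electronic energy at B3LYP-D3(BJ)/def2-SVP in the gas phase, unless something else is named, and a barrier is counted from the minimum at the reactant end of the path. By bond order is meant the Wiberg bond order in the IAO basis.

Where does the transition state lie? The transition state comes at 48% of the stretch of the path in which the bonds change. And judged by the bonds? Judged by how far the bond changes have come, the transition state is central. Does the path pause anywhere, at some intermediate between the two ends? The path runs in one stage.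

Now O5-C8 at that transition state: how long is it, and what bond order does it keep? 48% into the stretch of the path in which the bonds change, the electronic energy at B3LYP-D3(BJ)/def2-SVP in the gas phase stands at 27.0 kcal/mol above the minimum at the reactant end of the path; O5-C8 is 1.97 Å long (bond order 0.54).

What does the climb cost? The calculation gives a 27.0 kcal/mol barrier in electronic energy above the minimum at the reactant end of the path at B3LYP-D3(BJ)/def2-SVP in the gas phase. Beside it stands a 31.4 kcal/mol barrier in electronic energy above the minimum at the reactant end of the path at ωB97M-V/def2-TZVP//B3LYP-D3(BJ)/def2-SVP in the gas phase.

At what point of the stretch is O5-C8 halfway? O5-C8 is half changed at 51% of the stretch of the path in which the bonds change.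

And on the far side of the transition state, what remains of O5-C8? 77% into the stretch of the path in which the bonds change, the electronic energy at B3LYP-D3(BJ)/def2-SVP in the gas phase stands at 18.0 kcal/mol above the minimum at the reactant end of the path; O5-C8 is 2.17 Å long (bond order 0.20). The point at 77% of that stretch is not the path's end: its energy stands 45.5 kcal/mol above the minimum at the product end of the path. The step carries a -27.5 kcal/mol reaction energy in electronic energy between the minima at the two ends of the path at B3LYP-D3(BJ)/def2-SVP in the gas phase.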